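The trifluoromethyl member: `CO[c:9]1oc(=O)[cH:8][cH:1][cH:4]1.FC(F)(F)[C:2]#[CH:10]>>CO[C@:9]12OC(=O)[C@H:8]([CH:1]=[CH:4]1)[CH:10]=[C:2]2C(F)(F)F`

The methyl member: `CO[c:9]1[cH:4][cH:1][cH:8]c(=O)[o:6]1.C[C:2]#[CH:10]>>CO[C@@:9]12[CH:4]=[CH:1][C@@H:8](C(=O)[O:6]1)[CH:10]=[C:2]2C`

The pair shown is made of two reactions of a single class: each time, from left to right as drawn, a Diels-Alder reaction of a 2-pyrone with an alkyne.

Same in both members: one left-hand molecule is the pyrone with a methoxy group on C9, the ring carbon bonded to the ring oxygen. C8 is the ring carbon bonded to the carbonyl carbon, and C1 and C4 complete the path from C8 to C9. The other left-hand molecule is a terminal alkyne, with C10 as its hydrogen-bearing end and C2 as its substituted end.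

The right-hand side of each reaction is a single bridged bicyclic lactone. It has two bonds that the left-hand side lacks: C8-C10 and C9-C2. No link between two atoms is gone, but four bonds are drawn differently. C1-C4 rises to a double bond, while C8-C1 and C4-C9 each drop to a single bond. C10-C2 drops from a triple to a double bond.

The one changed group is the substituent on C2: a trifluoromethyl group in the trifluoromethyl member and a methyl group in the methyl member. On the left-hand side it sits directly on C2, an alkyne carbon whose bonds change. On the right-hand side it is still on C2, now a ring carbon of the new carbon-carbon double bond, and C2 is bonded to C9.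

Gas phase and electronic energy are common to the four reaction energies; one definition serves both members: right-hand side less left-hand side, taken between the separate, relaxed molecules of the two sides; the four numbers rest on the structures optimised at B3LYP-D3(BJ)/def2-SVP; two reaction energies within 1.0 kcal/mol of each other are too close to call; otherwise the more negative one is named as the lower.

For the reaction energy at B3LYP-D3(BJ)/def2-SVP the calculation returns -36.7 kcal/mol for the trifluoromethyl member and -30.8 kcal/mol for the methyl member; the difference comes to 5.9 kcal/mol, and the lower value belongs to the trifluoromethyl member.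

The trifluoromethyl member has a reaction energy of -29.3 kcal/mol at B3LYP-D3(BJ)/def2-TZVP, the methyl member one of -24.3 kcal/mol: a difference of 5.0 kcal/mol, and the trifluoromethyl member lies lower.

The methyl member's reaction energy less the trifluoromethyl member's equals the energy of an exchange on paper, in which the methyl member's reaction runs forwards and the trifluoromethyl member's backwards.

On going from B3LYP-D3(BJ)/def2-SVP to B3LYP-D3(BJ)/def2-TZVP the reaction energy of the trifluoromethyl member shifts by +7.4 kcal/mol, the one of the methyl member by +6.5 kcal/mol; the difference reads +5.9 kcal/mol at B3LYP-D3(BJ)/def2-SVP and +5.0 kcal/mol at B3LYP-D3(BJ)/def2-TZVP and so changes by 0.9 kcal/mol.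

The count for this class covers 550 pairs built from 320 reactions: by size, reaction energies shift by 7.0 kcal/mol in the median and differences change by 0.6 kcal/mol; eight in ten differences change by no more than 1.0 kcal/mol; a lower member can be named at B3LYP-D3(BJ)/def2-SVP in 430 pairs: at B3LYP-D3(BJ)/def2-TZVP the same member is lower in 391, the other in none, and the call is too close in 39; this pair was itself counted for the class.

For one more pair from the class, estimate the difference at B3LYP-D3(BJ)/def2-TZVP by the one at B3LYP-D3(BJ)/def2-SVP; eight times out of ten the two lie within 1.0 kcal/mol; of the 430 ranked pairs the ranking survives in 391; single reaction energies are shifted at least twice as much, 7.0 kcal/mol against 0.6 kcal/mol in the median; the counts compare one setting with the other and give no verdict on either level.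

Held against that rule, this pair's difference changes by 0.9 kcal/mol, within the rule's 1.0 kcal/mol; the trifluoromethyl member stays the lower member, at B3LYP-D3(BJ)/def2-SVP and at B3LYP-D3(BJ)/def2-TZVP.

How often such an estimate holds was counted on some computed cases of the class; for further cases it may hold less often.

With the geometries unchanged, a better level, ωB97M-V/def2-TZVP, gives reaction energies of -40.0 kcal/mol for the trifluoromethyl member and -34.3 kcal/mol for the methyl member.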